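The question: which bonds are made, which are broken and which change their order, and between which atoms, in `O=c1o[cH:4][c:1](C(F)(F)F)[cH:9][cH:3]1.C[C:2]#[C:6]C=O>>C[C:2]1=[C:6](C=O)[C@@H:4]2OC(=O)[C@H:3]1[CH:9]=[C:1]2C(F)(F)F`?

The step drawn here, read from left to right, is a Diels-Alder reaction of a 2-pyrone with an alkyne.

Two bonds have to be made, C3-C2 and C4-C6, and no bond has to be broken. Four further bonds change their order. C9-C1 rises to a double bond. C3-C9 drops to a single bond, and C1-C4 drops to a single bond as well. C2-C6 drops from a triple bond to a double bond.

The pyrone is a six-membered ring. Its ring oxygen stands between the carbonyl carbon and C4, and the ring carbons run from C4 through C1 and C9 to C3, which is bonded to the carbonyl carbon. In this chain of four carbons, C4 bears a hydrogen and the ring oxygen. C1 bears the trifluoromethyl group. C9 bears a hydrogen. C3 bears a hydrogen and the carbonyl carbon of the ring.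

The alkyne has four carbons. At one end of its triple bond, C2 bears a methyl group; at the other end, C6 bears a formyl group. The two ends of the pyrone chain meet the two ends of the triple bond in one particular sense as drawn: C3 is joined to the methyl-bearing carbon, and C4, the neighbour of the carbon with the trifluoromethyl group, to the formyl-bearing carbon.

The product holds a new six-membered carbocycle of C3, C2, C6, C4, C1 and C9. An ester bridge of the ring oxygen and the carbonyl carbon spans C3 and C4, and these two atoms are now saturated stereocentres, each with one hydrogen.

In this class two molecules meet at the saddle point; level, geometries and harmonic frequencies: B3LYP-D3(BJ)/def2-SVP, gas phase; both barriers count from the separated molecules. Added here is the change in zero-point energy, the energy that a molecule's vibrations keep even at absolute zero. This reaction's barrier: 14.0 kcal/mol in electronic energy, 15.1 kcal/mol with zero-point energy; the correction is +1.1 kcal/mol. Four in five of 157 counted reactions of the class show a correction from +0.5 kcal/mol to +1.0 kcal/mol, median +0.7 kcal/mol. For a further reaction of the class: its electronic barrier plus 0.7 kcal/mol, margin 0.3 kcal/mol: enough in at least four of five counted reactions. Here: 14.7 kcal/mol by the sum, 15.1 kcal/mol by the calculation: 0.4 kcal/mol apart, outside the margin.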